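What stands on the reacting atoms as drawn? The step is `COCc1ccc[n:9]c1.COC(=O)[CH2:2][Cl:7]>>COCc1ccc[n+:9]([CH2:2]C(=O)OC)c1.[Cl-:7]`. N9 is the nitrogen of a six-membered ring, and a methoxymethyl group stands on a ring carbon with one ring carbon between it and N9. C2 carries Cl7, two hydrogens and the ester group. N9-C2 forms and C2-Cl7 breaks, and the right side shows a positive charge on N9 beside a chloride ion.

The step drawn here, read from left to right, is a Menshutkin-type alkylation of an azine at nitrogen by an alkyl halide.

What should these structures lead one to expect? The forecaster reasoned that the ester group would make C2 more electrophilic. It judged chloride a moderate leaving group. It thought N9 a reasonable but not especially strong nucleophile. The polar continuum should stabilise the charge-separated transition state relative to the neutral complex and should lower the barrier. The forecaster inferred a figure for the barrier from these points.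

And how should the two bonds behave? The forecaster argued that substitution at a saturated carbon would be concerted, with the two bonds changing together. The forecaster pictured one continuous stage from the complex to the ion pair, with no intermediate. It reasoned that a moderate nucleophile and a moderate leaving group would give a roughly symmetric transition state, and it concluded that the transition state would be central, with neither bond change clearly preceding the other.

Now the path, from the reactant end. Charges are IAO charges and bond orders are Wiberg bond orders in the IAO basis. Barriers are counted from the complex of the two partners; unless something else is named they are given in electronic energy, in a conductor-like polarizable continuum model of acetonitrile, at B3LYP-D3(BJ)/ma-def2-SVP (with p functions on hydrogen); the geometries were optimised in that medium too. Take N9, C2 and Cl7: 5% into the stretch of the path in which the bonds change, the electronic energy at B3LYP-D3(BJ)/ma-def2-SVP (with p functions on hydrogen) in a conductor-like polarizable continuum model of acetonitrile stands at 4.9 kcal/mol above the complex of the two partners; N9-C2 is 2.49 Å long (bond order 0.06), C2-Cl7 is 1.88 Å long (0.88).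

Where does the transition state lie? The transition state lies at 43% of the stretch of the path in which the bonds change. The blind forecast that the transition state would be central holds: judged by how far the bond changes have come at the transition state, 41% on average (under 40% early, over 60% late), the transition state is central; the per cent of the stretch says where it lies on the way, which is another measure.

And N9, C2 and Cl7 at the transition state? 43% into the stretch of the path in which the bonds change, the electronic energy at B3LYP-D3(BJ)/ma-def2-SVP (with p functions on hydrogen) in a conductor-like polarizable continuum model of acetonitrile stands at 12.5 kcal/mol above the complex of the two partners; N9-C2 is 2.13 Å long (bond order 0.32), C2-Cl7 is 2.26 Å long (0.50).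

How high is the barrier? Here the calculation arrives at a 19.8 kcal/mol barrier in electronic energy above the complex of the two partners at ωB97M-V/def2-TZVP//B3LYP-D3(BJ)/ma-def2-SVP (with p functions on hydrogen) in a conductor-like polarizable continuum model of acetonitrile. The path itself carries a 12.5 kcal/mol barrier in electronic energy above the complex of the two partners at B3LYP-D3(BJ)/ma-def2-SVP (with p functions on hydrogen) in a conductor-like polarizable continuum model of acetonitrile. The blind forecast of 20.0 kcal/mol for the barrier in electronic energy above the complex of the two partners at B3LYP-D3(BJ)/ma-def2-SVP (with p functions on hydrogen) in a conductor-like polarizable continuum model of acetonitrile lies 7.5 kcal/mol over the calculated value.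

Then the atoms to look at are N9 and Cl7, on either side of C2: 72% into the stretch of the path in which the bonds change, the electronic energy at B3LYP-D3(BJ)/ma-def2-SVP (with p functions on hydrogen) in a conductor-like polarizable continuum model of acetonitrile stands at 3.9 kcal/mol above the complex of the two partners; N9-C2 is 1.84 Å long (bond order 0.66), C2-Cl7 is 2.55 Å long (0.17).

The point at 72% of that stretch is not the path's end: its energy stands 26.8 kcal/mol above the minimum at the product end of the path. The calculation gives a reaction energy in electronic energy between the minima at the two ends of the path at B3LYP-D3(BJ)/ma-def2-SVP (with p functions on hydrogen) in a conductor-like polarizable continuum model of acetonitrile that comes to -22.9 kcal/mol.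

How many stages does the path have? The blind forecast that the path would run in one stage holds: along the path the bonds change in one stage.

The sequence of the two bond changes remains: the forecast that the two bonds would change together along the path has the numbers leaning against it, as the bond orders put the breaking of C2-Cl7 ahead of the forming of N9-C2, though not by enough on every measure for a firm call. With the geometries unchanged, a better level, ωB97M-V/def2-TZVP, gives this step a reaction energy of -14.3 kcal/mol.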